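At the transition state of the step below, how close does the substrate's oxygen stand to the carbon that carries bromine, and what is the barrier?

The step is drawn as `c1(cccc(F)c1Oc1c(OC(C)C)nn(c1C)-c1ncc(c[c:2]1[O-:3])C1CC1)F.c1cc(F)ccc1[CH2:8][Br:9]>>c1c(F)ccc(c1)[CH2:8][O:3][c:2]1cc(C2CC2)cnc1-n1c(c(c(n1)OC(C)C)Oc1c(cccc1F)F)C.[Br-:9]`.

In kind, the step is a halide displacement at carbon by an aryloxide.

Answer. The substrate carries a six-membered ring with one nitrogen, and one of its carbons bears a five-membered ring with two nitrogens, joined through a ring nitrogen. That five-membered ring also holds a methyl group, a difluorophenoxy group and an isopropoxy group, and the methyl group sits on the carbon beside the joining nitrogen. The six-membered ring holds a cyclopropyl group. The carbon next to the junction of the two rings is C2, and C2 bears the anionic oxygen O3. In the fluorobenzyl bromide, C8 is a methylene carbon between Br9 and a benzene ring with fluorine para to it.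

One bond has to form and one has to break: O3-C8 forms and C8-Br9 breaks. In the product O3 is bonded to C8, and the formal negative charge stands on bromide.

What is open is the shape of the saddle point. How long are the two bonds there, and how far has each changed? What angle do O3, C8 and Br9 make? Does the bond from O3 to its ring take part? Which partner gives up electrons?

Here, GFN2-xTB yielded both the charges and the Wiberg bond orders.

For scale, the fluorobenzyl bromide has C8-Br9 of length 1.97 Å in the path's first minimum, and the product has O3-C8 at 1.45 Å at the product end of the path. The transition state shows O3-C8 measuring 2.08 Å and C8-Br9 at 2.45 Å in the transition structure. In bond orders, the same picture has O3-C8 with a bond order of 0.27 and C8-Br9 with a bond order of 0.50. Around C8, the computed structure has an angle O3-C8-Br9 of 164° at the saddle point. For the bond holding O3 to its ring, drawn single on both sides, the computation gives C2-O3 with a bond order of 1.32 at the saddle.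

As for the electrons, the substrate has given up charge at the saddle point, and the fluorobenzyl bromide has taken up charge at the transition state.

How high, then, is the step?

A neural network potential named OrbMol v2 supplied the energies and geometries.

Values are gas-phase free energy (low modes treated after Grimme, 1 atm and 298 K), counted from the complex of the two partners, where nothing else is named.

The step has a 14.2 kcal/mol barrier. A single starting conformer stands behind the barrier. The potential approximates ωB97M-V/def2-TZVPD.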